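How far apart do the barriers of this step lie in two kinds of calculation, and what should I allow for on a next step of its class?

Take the drawing first: in `C[C:9](O)([O:8][CH:3]=O)[NH2:1]>>C[C:9](O)=[O:8].O=[CH:3][NH2:1]`, the carbon C9 bears a methyl group, a hydroxyl group, the amino nitrogen N1 and the oxygen O8, and O8 leads on to the formyl carbon C3, which holds one hydrogen and a doubly bonded oxygen.

A class here gathers steps in which the same bonds change; in this step a carbon-nitrogen bond forms, a carbon-nitrogen bond breaks, a carbon-oxygen bond breaks and a carbon-oxygen single bond becomes a double bond; its fellow members are steps that start from one molecule, from two public data sets, recomputed here. Of a structure only the changing bonds, and which of them have an atom in common, decide on membership; 10 non-hydrogen atoms is the largest member's size.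

The reactant, `C[C:9]([NH2:1])(O)[O:8][CH:3]=O`, is one molecule, a formate ester of a carbon that also carries an amino group and a hydroxyl group. N1 bears two hydrogens and is linked to C3 only through C9 and O8. In the step, N1-C3 forms, C3-O8 breaks and C9-N1 breaks, and C9-O8 rises to a double bond. At the saddle point the reacting atoms N1, C3, O8 and C9 form a ring of four atoms. The step gives two molecules. New in acetic acid, `C[C:9](=[O:8])O`, is the double bond from C9 to O8. New in formamide, `[NH2:1][CH:3]=O`, is the bond from C3 to N1, which puts the amino group on the formyl carbon.

Electronic energies in the gas phase, barriers from the minimum at the reactant end of the path; both levels on geometries from B3LYP-D3(BJ)/def2-SVP. At M06-2X/def2-TZVP this step's barrier is 36.4 kcal/mol, at ωB97M-V/def2-TZVP 34.7 kcal/mol: a move by -1.7 kcal/mol. Over 128 steps of the class, computed alike, that change has a median of -2.5 kcal/mol; its middle eight tenths run from -3.8 kcal/mol to -1.5 kcal/mol: this step lies inside that span. The barrier at ωB97M-V/def2-TZVP of a next step computed alike is estimated by its barrier at M06-2X/def2-TZVP with the class's median added, give or take 1.3 kcal/mol: eight of ten or more of the counted steps lay inside. This step's own barriers, 36.4 kcal/mol at M06-2X/def2-TZVP and 34.7 kcal/mol at ωB97M-V/def2-TZVP, differ by 1.7 kcal/mol; once the median is added the distance is 0.8 kcal/mol (the sum: 33.9 kcal/mol): within the allowance. The 128 steps counted include this step.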